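I start with what is drawn. One partner is `[CH3:3][CH3:1]`, two methyl carbons, C1 and C3, each bearing only hydrogens. The other is `CC(N)(N)[N:7]=[O:4]`. Its nitroso group, N7 and O4, hangs on a carbon that also carries a methyl group and two amino groups. Nothing else sits next to the reacting atoms.

Now the bonds. H3 leaves C3 and goes to N7. H1 leaves C1 and goes to O4. So C3-H3 breaks and C1-H1 breaks, while N7-H3 forms and O4-H1 forms. In the drawing C1-C3 rises to a double bond, and N7-O4 drops to a single bond. The products are `[CH2:3]=[CH2:1]` and `CC(N)(N)[NH:7][OH:4]`. I count the atoms in play: C1, C3, H3, N7, O4, H1. The reacting atoms form a ring of six at the transition state.

What would one expect from the structures alone? The forecaster reasoned that the two carbon-hydrogen bonds of a plain alkane are strong, and it reasoned that nothing on C1 or C3 would steady charge or radical character there. The forecaster thought the amino groups would help the nitroso group take up both hydrogens, but it still expected a large barrier with such a donor. On the oxygen side, the forecaster pictured O4 reaching for H1 from a distance. The bond to oxygen should then tighten only once H1 had largely left carbon, so the forecaster expected C1-H1 to change before O4-H1. The forecaster assumed a reaction close to thermoneutral with both hydrogens in flight at the saddle point, so the transition state should be central. It expected a single continuous path with no hidden intermediate, so one stage.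

Now I walk the path. Two conventions I fix once. For energies: unless something else is named, an energy here is an electronic energy at B3LYP-D3(BJ)/def2-SVP in the gas phase, and a barrier is counted from the complex of the two partners. For bonds: bond orders are Wiberg bond orders in the IAO basis.

I begin at the reactant end and look at the four bonds to hydrogen. In the calculation, at 1% of the stretch of the path in which the bonds change the electronic energy at B3LYP-D3(BJ)/def2-SVP in the gas phase is 8.9 kcal/mol above the complex of the two partners, with N7-H3 at 1.92 Å (bond order 0.06), O4-H1 at 1.93 Å (0.04), C3-H3 at 1.10 Å (0.90), C1-H1 at 1.10 Å (0.92).

Next I want the top of the path. Where does it lie? The computed answer is that the transition state comes at 60% of the stretch of the path in which the bonds change. I look at the same four bonds there, one hydrogen at a time: at 60% of the stretch of the path in which the bonds change the electronic energy at B3LYP-D3(BJ)/def2-SVP in the gas phase is 32.7 kcal/mol above the complex of the two partners, with N7-H3 at 1.15 Å (bond order 0.64), O4-H1 at 1.39 Å (0.31), C3-H3 at 1.51 Å (0.28), C1-H1 at 1.24 Å (0.59).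

How do the two hydrogens compare at this point? On the nitrogen side against the oxygen side, N7-H3 is further along than O4-H1 at the transition state. For the two carbon-hydrogen bonds, at the transition state, C1-H1 is less advanced than C3-H3. For H1 itself, at the transition state, C1-H1 and O4-H1 are about equally far along.

The sequence on the oxygen side: the blind forecast that C1-H1 would change before O4-H1 along the path stays open: the calculation does not settle it. As to where the saddle point sits, the forecast that the transition state would be central holds: judged by how far the bond changes have come, the transition state is central. The forecast that the path would run in one stage holds: the path runs in one stage.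

That leaves the height. The path's own top corresponds to a barrier in electronic energy above the complex of the two partners at B3LYP-D3(BJ)/def2-SVP in the gas phase that comes to 32.7 kcal/mol. A single-point energy on the same geometries yields a barrier in electronic energy above the complex of the two partners at ωB97M-V/def2-TZVP//B3LYP-D3(BJ)/def2-SVP in the gas phase that comes to 41.3 kcal/mol. On the height, then, the blind forecast of 45.0 kcal/mol for the barrier in electronic energy above the complex of the two partners at B3LYP-D3(BJ)/def2-SVP in the gas phase came out 12.3 kcal/mol too high.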